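`Clc1ccc([C:6]#[N+:8][S-:4])cc1.c1coc([C:2]#[CH:7])n1`

One spot on the alkyne changes in this series, the group on C2, and five groups are tried there: oxazol-2-yl, methoxy, methylthio, methyl and ethyl. The other partner is `[S-][N+]#Cc1ccc(Cl)cc1` in every case, and the far alkyne carbon, C7, carries a hydrogen throughout. Taking the oxazol-2-yl case as the drawing, the reaction is `Clc1ccc([C:6]#[N+:8][S-:4])cc1.c1coc([C:2]#[CH:7])n1>>Clc1ccc(-[c:6]2[n:8][s:4][cH:7][c:2]2-c2ncco2)cc1`.

Two bonds form in all five. C6-C2 joins the nitrile carbon to the substituted alkyne carbon, and S4-C7 joins the terminal sulfur to the alkyne carbon that bears the hydrogen. C6-N8 and C2-C7 are drawn as triple bonds on the left and as ring bonds on the right. No atom leaves: everything from both partners ends up in the product `Clc1ccc(-[c:6]2[n:8][s:4][cH:7][c:2]2-c2ncco2)cc1`, whose new ring has five members, one sulfur, one nitrogen and three carbons. The aryl group stays on C6, the varied group stays on C2, and those two carbons end up as neighbours. C7, still with its hydrogen, sits between C2 and S4.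

The varied group therefore stands directly on one of the two alkyne carbons that take a new bond. Sorting the five by the atom that touches C2 gives three sets. Methoxy, `C#COC`, puts an oxygen there, and methylthio, `C#CSC`, puts a sulfur there. Methyl, `C#CC`, and ethyl, `C#CCC`, put a saturated carbon there, and ethyl has one carbon beyond it. Oxazol-2-yl, `C#Cc1ncco1`, also attaches through carbon, but that carbon belongs to a five-membered ring and lies between the ring's oxygen and nitrogen.

Two questions are open. How high is the climb for each alkyne? And which other quantity moves along with it, the reaction energy or one of the distances between the reacting atoms?

To compare the five I need one common footing: what follows is electronic energy at ωB97M-V/def2-TZVP on geometries from B3LYP-D3(BJ)/def2-SVP in the gas phase wherever nothing else is named, with each barrier counted from the separated molecules. Start with the ring substituent and the oxygen group: the barrier in electronic energy above the separated molecules at ωB97M-V/def2-TZVP//B3LYP-D3(BJ)/def2-SVP in the gas phase for the oxazol-2-yl member, 6.7 kcal/mol, is lower than that for the methoxy member, 12.0 kcal/mol. The sulfur group comes in with a barrier of 9.0 kcal/mol in electronic energy above the separated molecules at ωB97M-V/def2-TZVP//B3LYP-D3(BJ)/def2-SVP in the gas phase for the methylthio member. The two groups that attach through a saturated carbon can be set side by side: the barrier in electronic energy above the separated molecules at ωB97M-V/def2-TZVP//B3LYP-D3(BJ)/def2-SVP in the gas phase for the methyl member, 13.3 kcal/mol, and that for the ethyl member, 12.4 kcal/mol, are about the same. Across all five, the calculation has a range of 6.6 kcal/mol between the lowest and the highest value of the barrier in electronic energy above the separated molecules at ωB97M-V/def2-TZVP//B3LYP-D3(BJ)/def2-SVP in the gas phase in the series.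

What do the structures look like at the top of that climb? Talk of how far a bond has come needs a yardstick: by bond order is meant the Wiberg bond order in the IAO basis, at B3LYP-D3(BJ)/def2-SVP. The transition state is early in all five members. On average the two forming bonds stand at 19% of their change in bond order at the transition state of the methoxy member, and on average the two forming bonds stand at 21% of their change in bond order at the transition state of the oxazol-2-yl member.

How evenly do the two new bonds share the work? In rising order of the synchronicity at the transition state: the oxazol-2-yl member, 0.78; the methylthio member, 0.87; the methyl member, 0.95, and the ethyl member, 0.96, and the methoxy member, 0.99, about the same. S4-C7 and C6-C2 are about equally far along at the transition state of the methyl member, and at the transition state of the ethyl member, S4-C7 and C6-C2 are about equally far along. At the transition state of the methoxy member, S4-C7 and C6-C2 are about equally far along.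

The whole step, from the two partners to the finished ring, comes next: in rising order of the reaction energy in electronic energy between the separate, relaxed molecules of the two sides at ωB97M-V/def2-TZVP//B3LYP-D3(BJ)/def2-SVP in the gas phase: the methoxy member, -93.2 kcal/mol; the oxazol-2-yl member, -89.4 kcal/mol; the methylthio member, -85.8 kcal/mol; the ethyl member, -84.7 kcal/mol, and the methyl member, -84.4 kcal/mol, about the same. Does the reaction energy go along with the barrier here?

Among the five members, in six of the eight pairs that differ in both, the lower barrier in electronic energy above the separated molecules at ωB97M-V/def2-TZVP//B3LYP-D3(BJ)/def2-SVP in the gas phase goes with the lower reaction energy between the separate, relaxed molecules of the two sides, in the other two with the higher.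

Next comes the C6-C2 distance in the optimised structures. In rising order of the length of C6-C2 at the transition state: the methoxy member, 2.31 Å, and the ethyl member, 2.32 Å, and the methyl member, 2.32 Å, about the same; the methylthio member, 2.38 Å, and the oxazol-2-yl member, 2.40 Å, about the same. Does the C6-C2 distance go along with the barrier?

Among the five members, in every pair that differs in both, the lower barrier in electronic energy above the separated molecules at ωB97M-V/def2-TZVP//B3LYP-D3(BJ)/def2-SVP in the gas phase goes with the longer C6-C2 distance at the transition state; in two further pairs the barrier differs though that distance does not.

The other new bond, S4-C7, is the last distance to read. The optimised structures place S4-C7 at 2.51 Å at the transition state of the oxazol-2-yl member and S4-C7 at 2.62 Å at the transition state of the methylthio member. The remaining three come with S4-C7 at 2.75 Å at the transition state of the methoxy member, S4-C7 at 2.65 Å at the transition state of the methyl member and S4-C7 at 2.67 Å at the transition state of the ethyl member. Does the S4-C7 distance go along with the barrier?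

Among the five members, in six of the seven pairs that differ in both, the lower barrier in electronic energy above the separated molecules at ωB97M-V/def2-TZVP//B3LYP-D3(BJ)/def2-SVP in the gas phase goes with the shorter S4-C7 distance at the transition state, in the other one with the longer; in one further pair the barrier differs though that distance does not.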